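Start with what sits on the reacting atoms in `[CH:5]#[N+:9][NH-:7].CCOC(=O)[C:4]#[CH:3]>>CCOC(=O)[c:4]1[cH:5][n:9][nH:7][cH:3]1`. On the left stand two molecules, and the nitrogen-bearing partner `[CH:5]#[N+:9][NH-:7]` comes first. What does C5 carry? One hydrogen, beside its triple bond to N9. And N9? It carries no hydrogen and bears the formal plus charge. N7, bound to N9, carries one hydrogen and bears the formal minus charge. These two hydrogens are all that this partner has on its three reacting atoms. Now turn to the other partner, `[CH:3]#[C:4]C(=O)OCC`. Its triple bond joins C3 and C4. C3 is the terminal carbon and carries one hydrogen. C4 carries the ester group: the carbonyl carbon is bound directly to C4, and the ethoxy group stands on that carbonyl carbon, one atom further out.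

As drawn, from left to right, this step is a 1,3-dipolar cycloaddition of a nitrile imine to an alkyne.

Which bonds form, and between which atoms? Two new bonds appear: C5-C4 forms and N7-C3 forms. Look at what this pairing does with the groups you have just read off. C5, with its hydrogen, is joined to C4, the carbon that carries the ester group. N7, with its hydrogen, is joined to C3, the terminal carbon. What breaks? As drawn, no bond is lost. C5-N9 and C4-C3 are each drawn as a triple bond on the left and stand as bonds of a ring on the right. N9-N7 is there on both sides, and the formal charges on N9 and N7 are drawn on the left alone.

What do you have on the right, then? The product `CCOC(=O)[c:4]1[cH:5][n:9][nH:7][cH:3]1` is a five-membered ring. Walk around it: C4 to C5, C5 to N9, N9 to N7, N7 to C3, and C3 back to C4. The ester group stays on C4, between C5 and C3, and each of those two carbons still carries its hydrogen. N7 keeps its hydrogen, and N9 has none.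

Between these two ends lies the saddle point, where the reacting atoms form a ring of five atoms. How far along the path does it lie?

Counted from the complex of the two partners, the energies are electronic, at B3LYP-D3(BJ)/def2-SVP in the gas phase; how far a bond has come is measured by the share made of its change in Wiberg bond order from end to end of the path. The barrier comes to 11.0 kcal/mol, the reaction energy to -110.0 kcal/mol. The saddle point in numbers: C5-C4 2.33 Å (bond order 0.21) and N7-C3 2.40 Å (bond order 0.21). The 149 steps of its class, computed alike, have a median of 15% for how far the two forming bonds have come at the saddle point, and eight of ten lie between 13% and 17%; here it is 16% on the mean: this step lies at the upper edge of that span, within a point of its end. Cut in two at their median reaction energy, -107.9 kcal/mol, these steps part so: the more downhill half has its saddle points at a median of 14%, the other half at 16%: 2 points apart, the more downhill half the less far along, but step by step the tie is weak (a correlation of +0.44 between reaction energy and progress; under +0.50): in this class the two halves do not part clearly; this step is of the more downhill half. Beside two other classes computed alike, from the most downhill on, each with its median reaction energy and the median of how far the bonds have come at its saddle points: this step's own class, 149 steps: -107.9 kcal/mol, 15%; 90 steps of the kind a Wolff rearrangement: -23.2 kcal/mol, 40%; 32 steps of the kind a [2+2] cycloreversion of a cyclobutanone to a ketene and an alkene: +22.7 kcal/mol, 52%. Eight of ten or more of the steps of this step's class keep within 2 points of its median; allow for as much on a next step of the class. At the more reliable ωB97M-V/def2-TZVP the median reaction energy for the Wolff rearrangement would be about -33 kcal/mol in place of -23.2 kcal/mol.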